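Notes to self on which bonds get made and which get broken between the labelled atoms, read straight off the drawing: `N#CC[C:6](CC#N)=[C:8]=O.FC(F)(F)[C:1]#[CH:7]>>N#CC[C:6]1(CC#N)[C:8](=O)[C:1](C(F)(F)F)=[CH:7]1`. As drawn, from left to right, this step is a [2+2] cycloaddition of a ketene with an alkyne to a cyclobutenone. C6-C7 forms and C8-C1 forms; those are the two new bonds. C6-C8 drops to a single bond, and C1-C7 drops to a double bond. Nothing breaks outright: atoms joined on the left are still joined on the right. On the left side there are two molecules. The ketene is `N#CC[C:6](=[C:8]=O)CC#N`, with its cumulated carbons at C6 and C8. C6 carries two cyanomethyl groups, each ending in a cyano group, and C8 carries the oxygen. The alkyne is `[CH:7]#[C:1]C(F)(F)F`, a terminal one: C1 carries a trifluoromethyl group and C7 carries the hydrogen. On the right side there is one molecule, `N#CC[C:6]1(CC#N)[CH:7]=[C:1](C(F)(F)F)[C:8]1=O`. It has a four-membered all-carbon ring holding a ketone and one double bond. Each partner gives two ring atoms: C6 and C8 from the ketene, C1 and C7 from the alkyne. Mind the pairing of the ends as drawn: the carbon with the two cyanomethyl groups bonds to the hydrogen-bearing alkyne carbon, and the carbonyl carbon bonds to the carbon with the trifluoromethyl group. In the product, C6 is a quaternary carbon with no hydrogen on it, and the trifluoromethyl group sits on the alkene carbon next to the ketone.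
The two reaction energies told here are taken between the separate, relaxed molecules of the two sides, as the product side's energy less the reactant side's; everything here is at B3LYP-D3(BJ)/def2-SVP in the gas phase, the geometries and harmonic frequencies too; in this class two molecules become one; free energies are for ideal gases at 298.15 K, each species at 1 atm; the entropy term of a correction is minus that temperature times the change of entropy, so a loss of entropy gives it a plus sign. This step's reaction energy is -49.6 kcal/mol in electronic energy and -33.9 kcal/mol in free energy: a correction of +15.7 kcal/mol. The entropy term alone comes to +13.0 kcal/mol: the product is one molecule where two moved and turned freely, and that motion is now vibration; zero-point energy and thermal enthalpy make up the other +2.7 kcal/mol of the correction. For the 30,148 computed steps of whatever class in which two molecules become one, the largest with 28 non-hydrogen atoms, the corrections have +18.1 kcal/mol as their median, and four in five of them lie from +16.0 kcal/mol to +19.8 kcal/mol; where no class is known, the rule by the count of molecules serves: add 18.1 kcal/mol to the electronic reaction energy and keep a margin of 2.1 kcal/mol. The margin is too narrow for some kinds of joining, though, whose correction is only about 15 kcal/mol. Narrowed to this class (108 counted steps) the median correction is +16.4 kcal/mol and four in five fall between +15.1 kcal/mol and +18.1 kcal/mol; this step's own correction lies inside that range. Knowing the class sharpens the estimate: add 16.4 kcal/mol to the electronic reaction energy of a further step to reach the one in free energy, margin 1.7 kcal/mol, that range's farthest reach from its median, which covers at least four in five of the counted steps; neither margin says how accurate a reaction energy is at this level: each measures the spread of the correction. Here the rule by the count of molecules yields -31.5 kcal/mol and the calculation -33.9 kcal/mol: a gap of 2.4 kcal/mol, outside that rule's margin of 2.1 kcal/mol. By the class's rule the estimate is -49.6 kcal/mol plus 16.4 kcal/mol, or -33.2 kcal/mol: a gap of 0.7 kcal/mol to the computed -33.9 kcal/mol, inside that rule's margin of 1.7 kcal/mol; the nearer estimate is the class's.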